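Which bonds have to be made and broken in `C/[N+:7]([CH2-:1])=[CH:2]\[C:9](C)=O.CC(C)[C:3]#[CH:8]>>CC(C)[C:3]1=[CH:8][C@@H:2]([C:9](C)=O)[N:7](C)[CH2:1]1`, and what is its barrier?

Two bonds have to be made, C2-C8 and C1-C3, and no pair of bonded atoms comes apart. As drawn, from left to right, this step is a 1,3-dipolar cycloaddition of an azomethine ylide to an alkyne. Take the ylide, `C/[N+:7]([CH2-:1])=[CH:2]\[C:9](C)=O`. C1 is a methylene end with a formal negative charge, bonded to N7. N7 has a formal positive charge and carries a methyl group, and a double bond joins it to C2. C2 bears one hydrogen and an acetyl group, attached through its carbonyl carbon C9. The alkyne, `CC(C)[C:3]#[CH:8]`, has a triple bond between C3 and C8: C8 is the terminal carbon with its hydrogen, and C3 carries an isopropyl group. The triple bond C8-C3 drops to a double bond. In the product, `C[C:9](=O)[C@@H:2]1[CH:8]=[C:3](C(C)C)[CH2:1][N:7]1C`, a new five-membered ring contains the nitrogen N7 and four carbons. N7 has no formal charge and has three single bonds. C1 is neutral, with two hydrogens, and is bonded to C3. C2 is a stereocentre, bonded to both N7 and C8 by single bonds.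

B3LYP-D3(BJ)/def2-SVP for energies, geometries and harmonic frequencies alike, ideal gases at 298.15 K and 1 atm each; in this class two molecules meet at the saddle point, and barriers count from the separated molecules. Zero-point energy, thermal enthalpy and entropy all change on the way up; the first two changes, and minus the temperature times the third, make the electronic barrier a free energy of activation. This step's barrier goes from 2.9 kcal/mol in electronic energy to 15.7 kcal/mol in free energy: by +12.8 kcal/mol. At the saddle point the two partners travel and tumble as one body; the free motion that is lost shows in the entropy term, +12.2 kcal/mol by itself. A median correction of +13.2 kcal/mol comes from 209 counted steps of the class; the range +11.9 kcal/mol to +15.4 kcal/mol covers four of five; the step told here lies inside that range. Expect a further step's barrier in free energy to be its electronic barrier plus 13.2 kcal/mol, with a margin of 2.2 kcal/mol, as in at least four of five counted steps of the class. For this step the sum is 16.1 kcal/mol, the computed barrier 15.7 kcal/mol: a gap of 0.4 kcal/mol, inside the margin.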